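Every bond stays in place on both sides of the step, and the start and the end of each molecule carry one drawing. You asked what moves, and what it costs, in `[C@@H](C1[CH2:3][N:2]([C:4](C(F)(F)F)=[O:1])[CH2:5]1)(C(NO)=O)[C@H](C(N[C@@H]1[C@@H](Cc2ccccc12)O)=O)Cc1cc(ccc1)O`, molecule A, and in `[CH2:11]1[N:7]([CH2:8]C1n1c2c(cccn2)c(-c2ccc(cc2)C(F)(F)F)n1)[C:6]([C:10](=[CH2:12])F)=[O:9]`, molecule B. The step, each time, is a rotation around the carbon-nitrogen bond in a tertiary amide. Start from the drawings, then. N2 and N7 each sit in an azetidine ring, each bonded to two ring methylene carbons and to a carbonyl carbon, and in each ring the carbon across from the nitrogen holds the whole remainder of the molecule. That is what the moving parts share. The difference sits on the carbonyl carbon: C4 carries a trifluoromethyl group, while C6 carries C10, an alkene carbon bearing fluorine and doubly bonded to the methylene C12. Energies and coordinates come from the neural network potential OrbMol v2.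

Take molecule A first. Its ring holds a branched chain with a hydroxamic acid, a hydroxyphenyl group and an amide to a hydroxyindane, all of it away from C4. In the first minimum C3 of molecule A stands on the side of O1, and in the second minimum C5 does. C4-N2 of molecule A reads 1.41 Å at the saddle, against 1.34 Å in the first minimum and 1.34 Å in the second minimum. Barriers start from the starting minimum, in gas-phase electronic energy. The crossing takes a 16.7 kcal/mol barrier for molecule A. One starting conformer of each molecule was followed. The end minus the start of molecule A comes to 0.5 kcal/mol, and the two count as level. OrbMol v2 mimics ωB97M-V/def2-TZVPD.

Now the second drawing, where a pyrazole fused to a pyridine hangs from the ring through a nitrogen and carries a phenyl group with its own trifluoromethyl group. In the first minimum C11 of molecule B stands on the side of O9, and in the second minimum C8 does. The drawing makes C11 and C8 of molecule B equivalent: the two ends differ only in how the rest is folded. Two dihedral angles trace the swing. The dihedral angle O9-C6-N7-C8 of molecule B goes from about 145° in the first minimum to 51° in the transition state and to about -15° in the second minimum. At the transition state the dihedral angle O9-C6-N7-C11 of molecule B comes to -51°; it is about 15° in the first minimum and about -145° in the second minimum. At the saddle point both groups on N7 of molecule B lean toward O9, one on each face of the carbonyl plane. At the transition state C6-N7 of molecule B comes to 1.43 Å; it is 1.36 Å in the first minimum and 1.36 Å in the second minimum. Now watch the nitrogen itself. The angle sum at N7 of molecule B reads about 320° at the saddle, against 345° in the first minimum and 345° in the second minimum. Then look past the carbonyl carbon to the alkene. A turn about C10-C6 of molecule B comes with the motion. At the saddle point the departure from flat about C10-C6 of molecule B comes to about 0°; it is about 30° in the first minimum and about 30° in the second minimum. C6-C10 of molecule B moves from 1.50 Å through 1.49 Å at the transition state to 1.50 Å. The whole motion needs a climb of 11.6 kcal/mol to the saddle point for molecule B. The end of molecule B lies at 0.2 kcal/mol against the start, which counts as level. Each molecule has one located saddle point here, and more may exist.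

Now lay the two crossings together. The barrier of molecule A is 5.1 kcal/mol higher than that of molecule B. Keep in mind what the drawings gave at the start: a trifluoromethyl group sits on one carbonyl, a fluorinated alkene on the other, and different remainders hang from the two rings. These are different molecules, so a gap in barrier need not come from the axis alone.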